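`Cl[C:7]#[N+:4][O-:1].FC(F)(F)/[N:3]=[CH:9]/c1ccccc1>>FC(F)(F)[N:3]1[C:7](Cl)=[N:4][O:1][C@@H:9]1c1ccccc1`

`Cl[C:7]#[N+:4][O-:1].N#CC/[N:3]=[CH:9]/c1ccccc1>>N#CC[N:3]1[C:7](Cl)=[N:4][O:1][C@H:9]1c1ccccc1`

The pair shown is made of two reactions of a single class: each time, from left to right as drawn, a 1,3-dipolar cycloaddition of a nitrile oxide to an imine.

One group is all that separates the two drawings: the trifluoromethyl member has a trifluoromethyl group on N3, and the cyanomethyl member has a cyanomethyl group on N3. On the left-hand side of each reaction stand two separate molecules. One is the same nitrile oxide in both, a chain of O1, N4 and C7 with chlorine on C7, a positive charge drawn on N4 and a negative charge drawn on O1. The other is the imine, where N3 is double-bonded to C9 and C9 carries a phenyl ring. On the right-hand side stands one molecule, a five-membered ring of N3, C7, N4, O1 and C9, with no formal charges drawn. The right-hand side has two bonds that the left-hand side lacks: C7-N3 and O1-C9. No bond is gone outright, but C7-N4 drops from a triple to a double bond and N3-C9 drops to a single bond. The changed group sits directly on N3, one of the atoms whose bonds change, on both sides of each reaction. On the left it stands on the imine nitrogen; on the right it stands on the ring nitrogen, where N3 is joined to C7 and C9.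

Either member's reaction energy is a difference between the separate, relaxed molecules of the two sides: right-hand side less left-hand side; neither kind of energy has structures of its own: structures and harmonic frequencies are those of B3LYP-D3(BJ)/def2-SVP; only the kind of energy changes; level and medium stay B3LYP-D3(BJ)/def2-SVP and the gas phase; a difference of 1.0 kcal/mol or less is too close to call; above that, the lower reaction energy is the more negative or less positive one; the conditions behind a free energy are an ideal gas at 1 atm for each molecule, and 298.15 K; two molecules end as one in both reactions: translation and rotation are given up for vibration, a loss of entropy that the free energy counts and the electronic energy does not.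

For the reaction energy in electronic energy the calculation returns -39.3 kcal/mol for the trifluoromethyl member and -45.0 kcal/mol for the cyanomethyl member: the cyanomethyl member is lower in reaction energy by 5.7 kcal/mol.

In free energy the trifluoromethyl member shows a reaction energy of -21.9 kcal/mol, the cyanomethyl member one of -26.5 kcal/mol; the cyanomethyl member's reaction energy is the lower of the two, by 4.6 kcal/mol.

The difference, the cyanomethyl member's reaction energy less the trifluoromethyl member's, is what a formal exchange would cost or give: the cyanomethyl member's reaction forwards together with the trifluoromethyl member's backwards.

Between electronic energy and free energy the shifts in reaction energy are +17.4 kcal/mol for the trifluoromethyl member, +18.5 kcal/mol for the cyanomethyl member; the difference reads -5.7 kcal/mol in electronic energy and -4.6 kcal/mol in free energy and so changes by 1.1 kcal/mol.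

From 67 reactions of this class 81 pairs were formed and counted: this change of the kind of energy shifts a reaction energy by 17.3 kcal/mol and the difference within a pair by 0.8 kcal/mol, median sizes; in eight pairs out of ten the difference changes by at most 1.7 kcal/mol; for the 67 pairs that can be ranked in electronic energy, the ranking in free energy is the same in 58, reversed in none and too close to call in 9; this pair was itself counted for the class.

Looking ahead to the next pair of this class, the difference in electronic energy serves as the estimate in free energy, to within 1.7 kcal/mol eight times out of ten; in 58 of the 67 ranked pairs the lower member stays the same; single reaction energies are shifted at least twice as much, 17.3 kcal/mol against 0.8 kcal/mol in the median; the accuracy of the harmonic treatment is not what these counts test.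

This pair's own difference changes by 1.1 kcal/mol between the two settings, within the rule's 1.7 kcal/mol; in electronic energy as in free energy, the lower reaction energy belongs to the cyanomethyl member.

How often such an estimate holds was counted on some computed cases of the class; for further cases it may hold less often.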